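What sits on the reacting atoms before anything moves? The drawing of path 1 is the place to start: `C[CH:4]=[N+:6]=[N-:7].C[C:9]#[C:3]c1ccco1>>C[C@@H:4]1[N:6]=[N:7][C:3](c2ccco2)=[C:9]1C`. The diazo compound `C[CH:4]=[N+:6]=[N-:7]` carries a methyl group and one hydrogen on C4, and its chain runs on through N6 to the terminal N7. The alkyne `C[C:9]#[C:3]c1ccco1` has two different ends: C9 bears a methyl group, and C3 bears a furan ring. A question arises at once: which end of the diazo chain meets which end of the alkyne?

Two answers are possible. On path 1, C4-C9 forms and N7-C3 forms, giving `CC1=C(c2ccco2)N=N[C@H]1C`. On path 2, drawn as `C[CH:4]=[N+:6]=[N-:7].C[C:9]#[C:3]c1ccco1>>C[C@H:4]1[N:6]=[N:7][C:9](C)=[C:3]1c1ccco1`, C4-C3 forms and N7-C9 forms, giving `C[C:9]1=[C:3](c2ccco2)[C@@H:4](C)[N:6]=[N:7]1`. Both products are five-membered rings holding three carbons and two nitrogens. What differs is the place of the furan ring: in the product of path 1 it stands on the carbon bonded to N7, and in the product of path 2 on the carbon bonded to C4. In both products, C4-N6 drops to a single bond and the triple bond of the alkyne ends as a ring double bond.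

What could be guessed from these structures alone? The forecaster reasoned that C4 would be the nucleophilic end of the diazo compound. It reasoned that the outcome would hang on which alkyne carbon was the better electrophilic site. The forecaster argued that conjugation with the furan ring would push acceptor character onto C9. That should bring C4 to C9 and N7 to C3. The furan ring should stabilize the charge developing on C3. The forecaster thought that path 2 would be electronically mismatched. It judged that bringing C4 to the carbon holding the furan ring would be the more awkward encounter as well. The forecaster expected that path 1 would have the lower barrier, and it judged that the methyl group on C9 would weaken the polarization and limit the gap.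

Here the level is ωB97M-V/def2-TZVP//B3LYP-D3(BJ)/def2-SVP in the gas phase, energies are told in electronic energy and a barrier is measured from the separated molecules, save where something else is named. On the order of the two barriers, the blind forecast that path 1 would have the lower barrier does not hold: the barrier in electronic energy above the separated molecules at ωB97M-V/def2-TZVP//B3LYP-D3(BJ)/def2-SVP in the gas phase on path 1, 16.2 kcal/mol, is higher than that on path 2, 13.4 kcal/mol. The blind forecast of 2.5 kcal/mol for the gap by which path 1 would lie below the other, both barriers taken in electronic energy above the separated molecules at ωB97M-V/def2-TZVP//B3LYP-D3(BJ)/def2-SVP in the gas phase, came out 5.3 kcal/mol too large.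

Which way does the fork lean, then, and by how much? Path 2 is favoured over path 1, of the paths computed, and the barrier in electronic energy above the separated molecules at ωB97M-V/def2-TZVP//B3LYP-D3(BJ)/def2-SVP in the gas phase of path 2 lies 2.8 kcal/mol below that of path 1.

What has to be known next is how each saddle point is built. Bond orders are Wiberg bond orders in the IAO basis, at B3LYP-D3(BJ)/def2-SVP. The optimised structure on path 1 has 2.25 Å for C4-C9 and 2.40 Å for N7-C3 at the transition state of path 1. How far have these bonds come? C4-C9 has covered 29% of the way to its product bond order, and N7-C3 has covered 20% of the way to its product bond order.

The same two questions go to path 2. The saddle point there shows 2.29 Å for C4-C3 and 2.32 Å for N7-C9 at the transition state of path 2. In bond order, C4-C3 has covered 27% of the way to its product bond order, and N7-C9 has covered 22% of the way to its product bond order. Do these figures place the saddle points near the reactants? The transition state is early in both paths.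

How do the two products compare? The reaction energy in electronic energy between the separate, relaxed molecules of the two sides at ωB97M-V/def2-TZVP//B3LYP-D3(BJ)/def2-SVP in the gas phase on path 1, -59.7 kcal/mol, is higher than that on path 2, -60.9 kcal/mol.

One last check concerns the method behind the geometries. The barrier in electronic energy above the separated molecules at B3LYP-D3(BJ)/def2-SVP in the gas phase on path 1, 13.3 kcal/mol, is higher than that on path 2, 10.1 kcal/mol.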